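The diene `F[C:9]([CH:5]=[CH2:7])=[CH2:1]` and the alkene `C/[CH:2]=[CH:8]/[N+](=O)[O-]` can join in four ways that start from the same two molecules. In the diene, C9 bears the fluorine and is bonded to the methylene end C1 and to C5, and C5 is bonded to the other methylene end, C7. In the alkene, C2 bears the methyl group and C8 bears the nitro group. Each path makes two new carbon-carbon bonds between the ends of the diene and the two alkene carbons, and each closes a six-membered carbocycle. The fork lies in two choices. One is which end of the diene meets which alkene carbon. On the two para paths the new bonds are C7-C8 and C1-C2, as in `F[C:9]([CH:5]=[CH2:7])=[CH2:1].C/[CH:2]=[CH:8]/[N+](=O)[O-]>>C[C@@H:2]1[CH2:1][C:9](F)=[CH:5][CH2:7][C@H:8]1[N+](=O)[O-]`. On the two meta paths the new bonds are C7-C2 and C1-C8, as in `F[C:9]([CH:5]=[CH2:7])=[CH2:1].C/[CH:2]=[CH:8]/[N+](=O)[O-]>>C[C@@H:2]1[CH2:7][CH:5]=[C:9](F)[CH2:1][C@H:8]1[N+](=O)[O-]`. The other choice is the shape of the transition state, exo or endo. The exo para path ends in `C[C@@H:2]1[CH2:1][C:9](F)=[CH:5][CH2:7][C@H:8]1[N+](=O)[O-]`, the exo meta path in `C[C@@H:2]1[CH2:7][CH:5]=[C:9](F)[CH2:1][C@H:8]1[N+](=O)[O-]`, the endo meta path in `C[C@H:2]1[CH2:7][CH:5]=[C:9](F)[CH2:1][C@@H:8]1[N+](=O)[O-]` and the endo para path in `C[C@H:2]1[CH2:1][C:9](F)=[CH:5][CH2:7][C@@H:8]1[N+](=O)[O-]`. The two para products as drawn are mirror images, as are the two meta products, and each path gives both enantiomers. On every path the reacting atoms form a ring of six atoms at the transition state. In the drawn structures C5-C9 rises to a double bond, and C1-C9, C5-C7 and C2-C8 drop to single bonds.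

Three questions are open. How far have the two new bonds come at each transition state? How high is each barrier from the common zero? What sets the four transition states apart?

On the measure of bond change, the bond orders are of Wiberg's kind, in the IAO basis, at B3LYP-D3(BJ)/def2-SVP. On the exo para path, C7-C8 stands at 27% of its change in bond order at the transition state of the exo para path, and C1-C2 stands at 44% of its change in bond order. For the pair, the two forming bonds have made 35% of their change in bond order on average. On the exo meta path the partners of the diene ends are exchanged: C7-C2 stands at 42% of its change in bond order at the transition state of the exo meta path, and C1-C8 stands at 29% of its change in bond order. The endo meta path makes the same two bonds: C7-C2 stands at 40% of its change in bond order at the transition state of the endo meta path, and C1-C8 stands at 28% of its change in bond order. On the endo para path, C7-C8 stands at 26% of its change in bond order at the transition state of the endo para path, and C1-C2 stands at 42% of its change in bond order. As to the position along the reaction, the transition state is early in all four paths.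

The energies need a convention: unless something else is named, an energy here is an electronic energy at ωB97M-V/def2-TZVP on geometries from B3LYP-D3(BJ)/def2-SVP in the gas phase, and a barrier is counted from the separated molecules. The calculation gives a barrier on the exo para path of 17.4 kcal/mol in electronic energy above the separated molecules at ωB97M-V/def2-TZVP//B3LYP-D3(BJ)/def2-SVP in the gas phase. The second path has a barrier on the exo meta path of 19.5 kcal/mol in electronic energy above the separated molecules at ωB97M-V/def2-TZVP//B3LYP-D3(BJ)/def2-SVP in the gas phase. Next comes a barrier on the endo meta path of 20.2 kcal/mol in electronic energy above the separated molecules at ωB97M-V/def2-TZVP//B3LYP-D3(BJ)/def2-SVP in the gas phase. The fourth path shows a barrier on the endo para path of 18.7 kcal/mol in electronic energy above the separated molecules at ωB97M-V/def2-TZVP//B3LYP-D3(BJ)/def2-SVP in the gas phase. Across the four, the computed barriers span a range of 2.8 kcal/mol between the lowest and the highest value of the barrier in electronic energy above the separated molecules at ωB97M-V/def2-TZVP//B3LYP-D3(BJ)/def2-SVP in the gas phase in the series.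

Do the products differ in energy? The four reaction energies stand as follows, in rising order of the reaction energy in electronic energy between the separate, relaxed molecules of the two sides at ωB97M-V/def2-TZVP//B3LYP-D3(BJ)/def2-SVP in the gas phase: the endo para path, -48.9 kcal/mol, and the exo para path, -48.9 kcal/mol, and the endo meta path, -48.5 kcal/mol, and the exo meta path, -48.5 kcal/mol, about the same.

Which of the two new bonds has come further on the para paths? In the exo shape, C1-C2 is further along than C7-C8 at the transition state of the exo para path. In the endo shape, C1-C2 is further along than C7-C8 at the transition state of the endo para path. How evenly do the bonds change in the four transition states? The four paths stand in rising order of the synchronicity at the transition state: the endo para path, 0.75, and the exo para path, 0.76, about the same; the exo meta path, 0.82, and the endo meta path, 0.83, about the same.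

How do neighbouring barriers compare? For the two meta paths, the barrier in electronic energy above the separated molecules at ωB97M-V/def2-TZVP//B3LYP-D3(BJ)/def2-SVP in the gas phase on the endo meta path, 20.2 kcal/mol, and that on the exo meta path, 19.5 kcal/mol, are about the same. Between the two ways of pairing the ends within the exo shape, going from the exo meta path to the exo para path lowers the barrier in electronic energy above the separated molecules at ωB97M-V/def2-TZVP//B3LYP-D3(BJ)/def2-SVP in the gas phase by 2.1 kcal/mol, from 19.5 kcal/mol to 17.4 kcal/mol.

The verdict concerns the two para paths: the exo para path is favoured over the endo para path, of the paths computed. As for the gap between them, going from the endo para path to the exo para path lowers the barrier in electronic energy above the separated molecules at ωB97M-V/def2-TZVP//B3LYP-D3(BJ)/def2-SVP in the gas phase by 1.3 kcal/mol, from 18.7 kcal/mol to 17.4 kcal/mol.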